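Note to self, groups on the reacting atoms, straight off the drawing `C[O:5][C:6][CH2:7]c1cccnc1>>C[O:5]/[CH:6]=[CH:7]\c1cccnc1`. C6 is drawn with two bonds, one to O5 and one to C7, and it bears no hydrogen. O5 belongs to a methoxy group, so C6 has an oxygen directly attached, and the other bond of that oxygen goes to a methyl group. C7, next door, is a methylene carbon: it bears two hydrogens, one of them named H7, plus C6 and a pyridine ring. The step drawn here, read from left to right, is a 1,2-shift of hydrogen in a singlet carbene.

The reactant is neutral, with no formal charge on any atom, and it has one ring, the six-membered pyridine ring. That ring is attached to C7 through a ring carbon, and one further ring carbon stands between the attachment point and the ring nitrogen. The nitrogen carries no label, and no bond of the ring changes as drawn. The methyl group is also untouched. The changes all sit on the two-carbon unit C6 and C7. H7 starts on C7 and ends on C6, so the H7-C7 bond breaks and the H7-C6 bond forms, one bond of each kind, and C7-C6 rises to a double bond. The heavy atoms keep their connections: O5 stays on C6, and the pyridine ring stays on C7. New in the product are the H7-C6 bond and the C7-C6 double bond. C6 now bears O5 and the former H7, C7 bears the pyridine ring and its remaining hydrogen, and the methoxy group and the ring are drawn cis across that double bond.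

Both barriers are electronic energies in the gas phase, counted from the reactant at its lowest located minimum, on geometries from B3LYP-D3(BJ)/def2-SVP. The barrier of this step: 23.4 kcal/mol at B3LYP-D3(BJ)/def2-SVP; 25.1 kcal/mol at ωB97M-V/def2-TZVP; the move, +1.7 kcal/mol. Among the 117 steps of its class computed alike the median move is +0.8 kcal/mol; between -0.7 kcal/mol and +2.2 kcal/mol lie eight of ten: this step lies inside that span. A next step of this class computed alike: its barrier at B3LYP-D3(BJ)/def2-SVP plus the class's median, give or take 1.5 kcal/mol, is what to expect at ωB97M-V/def2-TZVP: it held in eight of ten or more of these steps. For this step the sum is 24.2 kcal/mol and the barrier at ωB97M-V/def2-TZVP 25.1 kcal/mol: 0.9 kcal/mol apart, within the allowance; taken as it is, the barrier at B3LYP-D3(BJ)/def2-SVP misses that at ωB97M-V/def2-TZVP by 1.7 kcal/mol; this step is itself among the 117 steps counted.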